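`COC(=O)[C@@:2]12C[C@](C)(C=O)[C@@H:5]([CH:8]=[N:9]1)[N:3]=[N:7]2>>COC(=O)[C:2]1=[N:9][CH:8]=[CH:5][C@@](C)(C=O)C1.[N:3]#[N:7]`

`C[C@]1(C=O)C[C@:2]2(C)[N:9]=[CH:8][C@H:5]1[N:3]=[N:7]2>>C[C@]1(C=O)C[C:2](C)=[N:9][CH:8]=[CH:5]1.[N:3]#[N:7]`

The two reactions shown share their class: either one, taken from left to right as drawn, is a retro-Diels-Alder loss of dinitrogen from the bridged adduct of an azine and an alkene or allene.

The two reactions differ at one position: C2 carries a methoxycarbonyl group in the methoxycarbonyl member and a methyl group in the methyl member. In each member the left-hand side is one bridged bicyclic molecule. Its bridgeheads are C2 and C5, and three two-atom bridges join them: N7 and N3, linked by a double bond; N9 and C8, linked by a double bond; and a methylene carbon on C2 bonded to a quaternary carbon on C5, which bears a methyl group and a formyl group. The right-hand side consists of two separate molecules: dinitrogen and a six-membered ring with one ring nitrogen atom. Two bonds break, C2-N7 and N3-C5. N7-N3 rises to a triple bond, and that pair of atoms leaves as the dinitrogen molecule. C2-N9 rises to a double bond, C5-C8 rises to a double bond, and C8-N9 drops to a single bond. The varied group sits directly on C2, an atom whose bonds change, on both sides of each reaction. On the left-hand side its neighbours on C2 are N7, N9 and the methylene carbon; on the right-hand side they are N9, now double-bonded, and the methylene carbon. C5 is not adjacent to C2: N9 and C8 lie between them.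

The structures of reactants and products were optimised once, in the gas phase, and both media use them; lower means more negative or less positive, and a lower member is named only where the two differ by more than 1.0 kcal/mol; neither the kind of energy nor the level changes: each number is an electronic reaction energy at B3LYP-D3(BJ)/def2-SVP; a reaction energy is, for both members, the difference between the separate, relaxed molecules of the two sides, left-hand side subtracted from right-hand side.

For the reaction energy in the gas phase the calculation returns -35.3 kcal/mol for the methoxycarbonyl member and -34.1 kcal/mol for the methyl member; the difference comes to 1.2 kcal/mol, and the lower value belongs to the methoxycarbonyl member.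

Taken in a conductor-like polarizable continuum model of acetonitrile, the reaction energy is -32.8 kcal/mol in the methoxycarbonyl member's case and -31.3 kcal/mol in the methyl member's, so that the methoxycarbonyl member lies 1.5 kcal/mol lower.

Subtracting the methoxycarbonyl member's reaction energy from the methyl member's gives the energy of a formal exchange: the methyl member's reaction forwards, the methoxycarbonyl member's backwards.

As the medium changes, the methoxycarbonyl member's reaction energy shifts by +2.5 kcal/mol, the methyl member's by +2.8 kcal/mol; that takes the difference from +1.2 kcal/mol to +1.5 kcal/mol: a change of 0.3 kcal/mol.

For this class the count runs over 416 pairs, which draw on 385 reactions: by size, reaction energies shift by 2.4 kcal/mol in the median and differences change by 0.3 kcal/mol; eight in ten differences change by no more than 0.7 kcal/mol; of 191 pairs with a lower member in the gas phase, that member is still the lower in the conductor-like model of acetonitrile in 157, the other one in none, and the call is too close in 34; this pair was itself counted for the class.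

In the case of one more pair from this class, the difference in the gas phase is kept as the estimate in the conductor-like model of acetonitrile, with 0.7 kcal/mol either way covering eight cases out of ten; of the 191 ranked pairs the ranking survives in 157; for a single reaction energy the median shift is 2.4 kcal/mol: at least twice a difference's 0.3 kcal/mol; what is measured is the change of medium, not the error of the continuum model.

The rule, applied to this pair, misses by 0.3 kcal/mol, within the 0.7 kcal/mol allowed; and the methoxycarbonyl member keeps the lower reaction energy from the gas phase to the conductor-like model of acetonitrile.

How often such an estimate holds was counted on some computed cases of the class; for further cases it may hold less often.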